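`COC(=O)c1ccc([CH2:1][CH2:8][O:4][CH:3]=[O:2])cc1>>COC(=O)c1ccc([CH:1]=[CH2:8])cc1.[O:4]=[CH:3][OH:2]`

`CC(C)O[CH2:1][CH2:8][O:4][CH:3]=[O:2]>>CC(C)O[CH:1]=[CH2:8].[O:4]=[CH:3][OH:2]`

As drawn, from left to right, either reaction is an ester pyrolysis (syn elimination of an acid from a carboxylic or carbonic ester).

The 4-(methoxycarbonyl)phenyl member and the isopropoxy member share the same working end: a formate ester on a two-carbon chain. In each, C8 is a methylene carbon bonded to O4, O4 is bonded to the formyl carbon C3, and C3 carries the carbonyl oxygen O2. C8 is also bonded to C1, and C1 carries H1. The carbonyl oxygen O2 takes H1 from C1: H1-O2 forms and H1-C1 breaks. In the same step C8-O4 breaks. At the transition state the reacting atoms H1, C1, C8, O4, C3 and O2 form a ring of six atoms. C1-C8 rises to a double bond, O4-C3 rises to a double bond, and C3-O2 drops to a single bond.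

The one group that differs sits directly on C1, the carbon that gives up H1. In the 4-(methoxycarbonyl)phenyl member, C1 is bonded to a carbon of a benzene ring, and the methyl ester stands further off, para to the chain on that ring. In the isopropoxy member, C1 is bonded to the oxygen of an isopropoxy group. Both reactions release formic acid, in which O4 is the carbonyl oxygen and O2 carries the former H1. The other product of the 4-(methoxycarbonyl)phenyl member is a styrene with that ester para to the vinyl group; that of the isopropoxy member is isopropyl vinyl ether.

The zero of both barriers is the reactant at its lowest located minimum; the geometries come from the gas phase for both media; a gap is called only where it is larger than 1.0 kcal/mol; every barrier below is an electronic energy at B3LYP-D3(BJ)/def2-SVP.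

For the 4-(methoxycarbonyl)phenyl member the barrier in the gas phase is 45.1 kcal/mol, for the isopropoxy member it is 51.0 kcal/mol: the 4-(methoxycarbonyl)phenyl member has the lower barrier, by 5.9 kcal/mol.

In a conductor-like polarizable continuum model of toluene the calculation gives 45.1 kcal/mol for the 4-(methoxycarbonyl)phenyl member and 50.7 kcal/mol for the isopropoxy member: the two lie 5.6 kcal/mol apart, and the 4-(methoxycarbonyl)phenyl member has the lower barrier.

The barriers move by 0.0 kcal/mol for the 4-(methoxycarbonyl)phenyl member and by -0.3 kcal/mol for the isopropoxy member between the gas phase and the conductor-like model of toluene; the gap between the two, counted as the isopropoxy member's barrier less the 4-(methoxycarbonyl)phenyl member's, changes from +5.9 kcal/mol to +5.6 kcal/mol, by 0.3 kcal/mol.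

For the 157 pairs counted in this class, which 169 reactions make up, the median size of a barrier's move is 0.4 kcal/mol, that of a gap's move 0.4 kcal/mol; 0.8 kcal/mol or less is the move of eight gaps in ten; where the gap is called in the gas phase, in 105 pairs, the order holds in the conductor-like model of toluene in 100, turns in none and is too close to call in 5; the count takes in this pair too.

With a further pair of the class in view, the gap in the gas phase stands for the gap in the conductor-like model of toluene, give or take 0.8 kcal/mol in eight cases of ten; a single barrier moves no further here than a gap: 0.4 kcal/mol in the median against 0.4 kcal/mol; none of these numbers says how accurate the continuum model is.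

The gap of this pair moves by 0.3 kcal/mol, which lies within the 0.8 kcal/mol that covers eight cases of ten; the 4-(methoxycarbonyl)phenyl member has the lower barrier in the gas phase and in the conductor-like model of toluene alike: the order holds.

How often such an estimate holds was counted on some computed cases of the class; for further cases it may hold less often.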